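Groups on and next to the reacting atoms come straight off the drawing: `C=[CH:2][N:8](N)/[C:4](N)=[N:6]/C>>C=[CH:2][N:6](C)/[C:4](N)=[N:8]/N`. Sorted by what happens to the bonds, this step stands with steps that start from one molecule, from two public data sets, recomputed alike, in which likewise a carbon-nitrogen bond forms, a carbon-nitrogen bond breaks, a carbon-nitrogen single bond becomes a double bond and a carbon-nitrogen double bond becomes a single bond. The class takes in which changing bonds share an atom and leaves out all else in a structure; in size the members go up to 9 non-hydrogen atoms. C4 is the central carbon of the reactant and carries three nitrogens: N8, N6 and an amino nitrogen. N8 has C2 of the vinyl group, an amino group and C4 around it. N6 is the doubly bonded nitrogen on C4, and it also bears a methyl group. C2 is the inner vinyl carbon: one hydrogen, a double bond to the methylene end, and the single bond to N8. The reactant is an open chain and carries no formal charge. The vinyl group has to change nitrogens, attached through C2 at both ends of the step: N8-C2 breaks and C2-N6 forms in the same step. Between the two nitrogens, N8-C4 rises to a double bond and C4-N6 drops to a single bond. At the saddle point C2, N6, C4 and N8 are the reacting atoms, and they form a ring of four atoms. In the product N6 bears the vinyl group, the methyl group and C4, while N8, still with its amino group, is now the doubly bonded nitrogen on C4. Gas phase, electronic energies, barriers from the minimum at the reactant end of the path; the geometries come from B3LYP-D3(BJ)/def2-SVP. At M06-2X/def2-TZVP this step's barrier is 56.8 kcal/mol, at ωB97M-V/def2-TZVP 54.6 kcal/mol: a move by -2.2 kcal/mol. The class's own record, 83 steps computed alike: a median move of -1.7 kcal/mol, eight of ten from -2.7 kcal/mol to -1.2 kcal/mol: this step lies inside that span. For a next step of this class computed alike: add the class's median to the barrier at M06-2X/def2-TZVP and allow for 1.0 kcal/mol: in eight of ten or more of these steps the sum lay that near the barrier at ωB97M-V/def2-TZVP. With nothing added this step's barriers at M06-2X/def2-TZVP and at ωB97M-V/def2-TZVP lie 2.2 kcal/mol apart; adding the median gives 55.1 kcal/mol and leaves 0.5 kcal/mol: within the allowance. The 83 steps counted include this step.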